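I ask what the forecaster had in hand. It had the structures, the bonds that change, the level and the medium. It had no number of the calculation, no length and no energy. I start from the same place. The step as drawn is `O[C@H:7]1[CH2:1][C@H:5]2N[C@@H:2]12>>O[CH:7]=[CH:2]N[CH:5]=[CH2:1]`.

I read the left side. C7 carries the hydroxyl group. C7 is joined to C1 and C2, and C1 is joined to C5. C5 and C2 are joined to each other, so C7, C1, C5 and C2 make a four-membered ring. The nitrogen is bonded to both C5 and C2, so a three-membered ring shares the edge C5-C2 with the four-membered one. Now the right side. It is an open chain with no ring left. The nitrogen stands in the middle, still bonded to C2 and C5. C7-C1 breaks. C5-C2 breaks. C7-C2 rises to a double bond, and C1-C5 rises to a double bond. The hydroxyl group stays on C7.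

Now the forecaster's reasoning, in short. The forecaster judged the step to be the reverse of an addition that builds the four-membered ring. The forecaster reasoned that C5-C2 was the weakest link, since it belonged to both small rings. It thought that the nitrogen lone pair could help C2 and C5 during that cleavage. It expected C5-C2 to be far advanced and C7-C1 to be only moderately stretched. It reasoned that such a step was intrinsically difficult. It also reasoned that opening both rings and gaining conjugated enol and enamine units should pull the barrier down. It concluded that averaging these pulls would leave the transition state central overall. It expected C5-C2 to be the longer of the two breaking bonds at the transition state.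

I leave the reasoning there and go to the computed structures.

Now the ring bond away from the nitrogen. The optimised structures have C7-C1 measuring 1.58 Å at the reactant end of the path, then C7-C1 measuring 2.16 Å at the transition state. The forecast of 2.00 Å for C7-C1 came out 0.16 Å too short.

Then the shared edge. The computed path runs from C5-C2 measuring 1.49 Å at the reactant end of the path to C5-C2 measuring 2.01 Å at the transition state. The forecast of 2.30 Å for C5-C2 came out 0.29 Å too long. Side by side, C5-C2 at the transition state, 2.01 Å, is shorter than C7-C1, 2.16 Å.

What about the path as a whole? The path runs in one stage.

Now a second measure. By bond order is meant the Wiberg bond order in the IAO basis, by charge the IAO charge, at B3LYP-D3(BJ)/def2-SVP. The breaking bonds come with a bond order of 0.35 for C7-C1 at the transition state and a bond order of 0.29 for C5-C2. The other pair comes with a bond order of 1.08 for C7-C2 and a bond order of 1.30 for C1-C5. C7-C1 has made 63% of its change in bond order, and C5-C2 has made 70% of its change in bond order. On average the two breaking bonds stand at 67% of their change in bond order, with a synchronicity of 0.95 at the transition state. The blind forecast that the transition state would be central does not hold: the transition state is late.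

Last comes the energy. The level is ωB97M-V/def2-TZVP//B3LYP-D3(BJ)/def2-SVP in the gas phase and the energies are given in electronic energy, unless something else is named; a barrier is counted from the minimum at the reactant end of the path. The step as a whole comes with a -15.7 kcal/mol reaction energy in electronic energy between the minima at the two ends of the path at ωB97M-V/def2-TZVP//B3LYP-D3(BJ)/def2-SVP in the gas phase. And the climb to the saddle point? The barrier in electronic energy above the minimum at the reactant end of the path in the gas phase, always with the saddle point and the minima on both sides as optimised at B3LYP-D3(BJ)/def2-SVP, comes to 72.1 kcal/mol at B3LYP-D3(BJ)/def2-SVP, 77.8 kcal/mol at M06-2X/def2-TZVP and 77.0 kcal/mol at ωB97M-V/def2-TZVP. The blind forecast of 42.0 kcal/mol for the barrier in electronic energy above the minimum at the reactant end of the path at ωB97M-V/def2-TZVP//B3LYP-D3(BJ)/def2-SVP in the gas phase came out 35.0 kcal/mol too low.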